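Question: for the step `C=[C:4]=[C:5]([OH:3])[C:6]1(C)CO1>>[H]/[O+:3]=[C-:5]/[C:4](=C)[C:6]1(C)CO1`, how far apart do the two calculations place the barrier, where does that gap stand among the steps of its class, and what allowance does a next step of the class need? What changes in this step is this: a carbon-carbon bond forms, a carbon-carbon bond breaks, a carbon-oxygen single bond becomes a double bond and a carbon-carbon double bond becomes a single bond; the class of this step holds steps that start from one molecule, taken from a public data set and computed anew, that share one pattern of such changes with it. In the steps of one class the same bonds change and the same ones share an atom; the members have at most 10 non-hydrogen atoms. C5 bears the hydroxyl group with O3. C4 is the central carbon of an allene, with C5 on one side and a terminal methylene group on the other. The drawn molecule holds one ring, a three-membered epoxide. C6 stands next to C5 and is the ring carbon that carries a methyl group; the other ring carbon is a methylene carbon. In the step, C6 shifts from C5 to the neighbouring C4: C6-C5 breaks and C6-C4 forms. C5-C4 drops to a single bond, and C5-O3 rises to a double bond. At the saddle point, three of the four labelled atoms form a ring, and the fourth lies outside it. In the product, C4 bears C6, and C5 has two bonded neighbours, C4 and O3. C5 carries a formal negative charge, and O3, which bears the hydrogen, a formal positive charge. On geometries from B3LYP-D3(BJ)/def2-SVP throughout: electronic energies in the gas phase, with barriers from the minimum at the reactant end of the path. At B3LYP/def2-SVP this step's barrier is 66.4 kcal/mol, at B3LYP-D3(BJ)/def2-SVP 65.5 kcal/mol: a move by -0.9 kcal/mol. Eight of ten of the 73 steps of its class computed alike show a move between -0.9 kcal/mol and +0.3 kcal/mol, with a median of -0.4 kcal/mol: this step lies at the lower edge of that span. The class's median move is small, -0.4 kcal/mol, so it is the allowance that counts; what carries over to a next step computed alike is the barrier at B3LYP/def2-SVP plus the class's median, with an allowance of 0.7 kcal/mol, as an estimate of the barrier at B3LYP-D3(BJ)/def2-SVP: of the steps counted, eight of ten or more bear that out. Left as it stands, this step's 66.4 kcal/mol at B3LYP/def2-SVP lies 0.9 kcal/mol from its barrier at B3LYP-D3(BJ)/def2-SVP; the class's median added gives a sum of 66.0 kcal/mol, 0.5 kcal/mol away: within the allowance. This step is itself among the 73 steps counted.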